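The first thought on seeing `CC[C:7](C)=[N+:1]=[N-:5].C1CC1[C:8]#[CH:3]>>CC[C@@:7]1(C)[N:1]=[N:5][C:8](C2CC2)=[CH:3]1` went to C7: the forecaster reasoned that its ethyl and methyl groups should raise the highest occupied orbital and make the carbon end strongly nucleophilic.

The step drawn here, read from left to right, is a 1,3-dipolar cycloaddition of a diazo compound to an alkyne.

Partner A is `CC[C:7](C)=[N+:1]=[N-:5]`, which bears N1, N5 and C7, and partner B is `[CH:3]#[C:8]C1CC1`, which bears C3 and C8.

Reading the drawing, partner A carries an ethyl and a methyl group on C7. The cyclopropyl group of partner B stands on C8, and C3 carries the terminal hydrogen. Two bonds form, C7-C3 and N5-C8, and a ring of five atoms closes. C7-N1 drops to a single bond, and the triple bond C3-C8 ends up a double bond.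

The forecaster judged the alkyne only weakly activated, with the cyclopropyl group a mild donor and no electron-withdrawing group on either carbon. It thought such an alkyne a slow partner. It reasoned that the two alkyl groups should add to the climb as C7 becomes quaternary. The forecaster judged that these two points should set the height of the barrier. The forecaster expected the carbon end to lead, so C7-C3 should be appreciably more developed at the transition state than N5-C8, which should stay stretched further. The forecaster reasoned that the step should be strongly exothermic, since two sigma bonds would replace a pi bond of the alkyne and the cumulated diazo system. It expected an early, reactant-like transition state, and it pictured both forming bonds still long and the alkyne only modestly bent.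

Now to the calculation. The path over the top carries a single imaginary frequency of 433i cm-1, and along the path the bonds change in one stage.

Energies come next. Barriers are counted from the separated molecules; unless something else is named they are given in enthalpy, in the gas phase, at ωB97M-V/def2-TZVP//B3LYP-D3(BJ)/def2-SVP. The whole step comes with a reaction energy in enthalpy between the separate, relaxed molecules of the two sides at ωB97M-V/def2-TZVP//B3LYP-D3(BJ)/def2-SVP in the gas phase that comes to -56.9 kcal/mol.

Getting the two molecules ready for each other has its price, and the orbitals are worth a look beforehand. Here the gap from the HOMO of partner A to the LUMO of partner B at B3LYP-D3(BJ)/def2-SVP, 6.2 eV, is larger than the gap from the HOMO of partner B to the LUMO of partner A at B3LYP-D3(BJ)/def2-SVP, 5.8 eV. As for bending the two molecules, the electronic distortion energy of partner B at B3LYP-D3(BJ)/def2-SVP in the gas phase, 8.3 kcal/mol, is smaller than that of partner A, 14.2 kcal/mol. Set against that cost stands an electronic interaction energy of -13.7 kcal/mol between the two distorted partners at the transition state at B3LYP-D3(BJ)/def2-SVP in the gas phase.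

Anyone choosing a solvent will ask what the medium does. Going from the gas phase to the SMD (solvation model based on density) continuum model of acetonitrile at B3LYP-D3(BJ)/def2-SVP, in electronic energy, raises the barrier, counted from the separated molecules, by 1.1 kcal/mol. For the nonpolar choice, going from the gas phase to the SMD (solvation model based on density) continuum model of toluene at B3LYP-D3(BJ)/def2-SVP, in electronic energy, moves the barrier, counted from the separated molecules, by 0.9 kcal/mol, which counts as about the same.

Next comes the height of the barrier itself, checked over several functionals. Keeping the structures of the saddle point and of the minima on both sides as B3LYP-D3(BJ)/def2-SVP gave them, the barrier in enthalpy above the separated molecules in the gas phase is 9.3 kcal/mol at B3LYP-D3(BJ)/def2-SVP, 11.9 kcal/mol at M06-2X/6-311+G(d,p), 10.5 kcal/mol at PBE0-D3(BJ)/def2-TZVP, 12.7 kcal/mol at ωB97X-D/6-311+G(d,p) and 12.1 kcal/mol at ωB97M-V/def2-TZVP. The blind forecast of 21.0 kcal/mol for the barrier in enthalpy above the separated molecules at ωB97M-V/def2-TZVP//B3LYP-D3(BJ)/def2-SVP in the gas phase came out 8.9 kcal/mol too high.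

Then the geometry of the two new bonds. The optimised structure has C7-C3 at 2.24 Å at the transition state, and the path ends with C7-C3 at 1.50 Å at the product end of the path. The blind forecast of 2.25 Å for C7-C3 at the transition state came out 0.01 Å too long, which counts as a hit. At the nitrogen end the calculation has N5-C8 at 2.40 Å, and the path ends with N5-C8 at 1.44 Å at the product end of the path. The blind forecast of 2.55 Å for N5-C8 at the transition state came out 0.15 Å too long, which counts as a hit. The motion over the top divides between these two bonds: C7-C3 makes up 62% of the stretching of the two forming bonds in the imaginary mode, and N5-C8 makes up 38% of the stretching of the two forming bonds in the imaginary mode.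

What remains is how far the electrons have gone. The charges are IAO charges and the bond orders are of Wiberg's kind, in the IAO basis, at B3LYP-D3(BJ)/def2-SVP. Between the molecules, partner A has given up 0.12 e of charge at the transition state, and partner B has taken up 0.12 e of charge at the transition state. The new bonds appear as C7-C3 with a bond order of 0.28 at the transition state and N5-C8 with a bond order of 0.21. The old bonds stand as C7-N1 with a bond order of 1.29, C3-C8 with a bond order of 2.55 and N1-N5 with a bond order of 2.28. In terms of progress, C7-C3 has made 28% of its change in bond order, and N5-C8 has made 20% of its change in bond order. On average the two forming bonds stand at 24% of their change in bond order. The blind forecast that the transition state would be early holds: the saddle point is early.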